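The bonds to be made and broken carry labels on their non-hydrogen atoms in the reaction as drawn: `O=[C:3]1[NH:1]C[CH:9]=[CH:8][CH2:4]1>>O=[C:3]=[N:1]C[CH2:9][CH:8]=[CH2:4]`. In this step, as in every member of its class, a carbon-hydrogen bond forms, a carbon-carbon bond breaks, a hydrogen-nitrogen bond breaks, a carbon-carbon single bond becomes a double bond, a carbon-nitrogen single bond becomes a double bond and a carbon-carbon double bond becomes a single bond; the members are steps that start from one molecule, all from two public data sets and recomputed here. Membership goes by the changing bonds and by which of them share an atom, not by what else the molecule bears; the largest member has 10 non-hydrogen atoms. C9-H1 forms, and N1-H1 and C3-C4 break. The reactant `O=[C:3]1[CH2:4][CH:8]=[CH:9]C[NH:1]1` is a six-membered cyclic amide, and its ring runs from the carbonyl carbon C3 through N1, an unlabelled methylene carbon, C9, C8 and C4 back to C3. C3 bears the carbonyl oxygen as well as N1 and C4. N1 bears H1 and the unlabelled methylene carbon. C9 and C8 are the two ring carbons of the carbon-carbon double bond, each with one hydrogen, and C9 is the one joined to that methylene carbon. C4 is a methylene carbon lying between C8 and C3. H1 passes from N1 to C9, and at the saddle point the reacting atoms H1, N1, C3, C4, C8 and C9 form a ring of six atoms. Breaking C3-C4 opens the drawn ring. The product `[CH2:4]=[CH:8][CH2:9]C[N:1]=[C:3]=O` is an open-chain isocyanate: C3-N1 rises to a double bond, C4-C8 rises to a double bond at a terminal methylene, and C8-C9 drops to a single bond, leaving C9 a methylene carbon bearing H1 and N1 with no hydrogen. Counted from the minimum at the reactant end of the path: electronic energies, gas phase, geometries from B3LYP-D3(BJ)/def2-SVP throughout. This step's barrier is 89.4 kcal/mol at B3LYP/def2-SVP and 88.6 kcal/mol at B3LYP-D3(BJ)/def2-SVP: it moves by -0.8 kcal/mol. Among the 62 steps of its class computed alike the median move is -0.8 kcal/mol; between -1.5 kcal/mol and -0.2 kcal/mol lie eight of ten: this step lies inside that span. Add the class's median to a barrier at B3LYP/def2-SVP: in eight of ten or more of these steps the sum lay within 0.7 kcal/mol of the barrier at B3LYP-D3(BJ)/def2-SVP; on a next step of the class allow for as much. This step's own barriers, 89.4 kcal/mol at B3LYP/def2-SVP and 88.6 kcal/mol at B3LYP-D3(BJ)/def2-SVP, differ by 0.8 kcal/mol; the class's median added gives a sum of 88.6 kcal/mol, 0.0 kcal/mol away: within the allowance. The 62 steps counted include this step.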